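The forecaster could see the structures, the bonds that change and the level and medium asked for. It could see no energy, no length and no bond order. The reactant is `[CH2:8]=[CH:6][CH2:11][O:13][c:9]1[cH:12][cH:4][cH:5][c:10](CC)[cH:7]1`, an allyl aryl ether with an ethyl group on C10, and the product is `C=CC[C@@H]1C(=O)C=CC=C1CC`. With labels the step reads `CC[c:10]1[cH:5][cH:4][cH:12][c:9]([O:13][CH2:11][CH:6]=[CH2:8])[cH:7]1>>CC[C:10]1=[CH:5][CH:4]=[CH:12][C:9](=[O:13])[C@H:7]1[CH2:8][CH:6]=[CH2:11]`.

What must happen can be read off the drawing. The allyl group leaves the oxygen and arrives at a ring carbon next to C9. O13-C11 breaks. C7-C8 forms. Six atoms make up the ring of the chair transition state: O13, C9, C7, C8, C6 and C11. C7 is joined to C10, the carbon that carries the ethyl group.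

How high would the barrier be? The forecaster reasoned that the benzene ring gives up its cyclic conjugation on the way to the dienone, so that the climb should exceed that of a plain allyl vinyl ether. The forecaster thought that the ethyl group next to the receiving carbon would add something to the barrier of the parent case. It reasoned that the weak donation of that group would do nothing much for the transition state.

How would the saddle point look? The forecaster pictured both bonds as partway along and expected a central transition state. It expected the breaking carbon-oxygen bond to be stretched beyond its normal length, and it expected the forming carbon-carbon bond to be the longer of the two.

Now the geometry. The optimised saddle point has a single imaginary frequency of 386i cm-1, and it shows a C7-C8 distance of 2.20 Å at the transition state. The forecast of 2.20 Å for C7-C8 is exactly the calculated value and counts as a hit. At the end of the path this contact becomes a C7-C8 distance of 1.57 Å at the product end of the path.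

The other bond starts from an O13-C11 distance of 1.42 Å at the reactant end of the path. In the saddle-point structure the calculation finds an O13-C11 distance of 2.11 Å at the transition state. For the ether bond, the forecast of 2.08 Å for O13-C11 is 0.03 Å shorter than the calculated value and counts as a hit.

How far have the two bonds come? A word on the measures: the charges are IAO charges and the bond orders are of Wiberg's kind, in the IAO basis, at B3LYP-D3(BJ)/def2-SVP. By these measures C7-C8 stands at 40% of its change in bond order at the transition state, while O13-C11 stands at 68% of its change in bond order. Computed over both, on average the two forming and breaking bonds stand at 54% of their change in bond order. On the place of the saddle point along the path: the blind forecast that the transition state would be central holds: the saddle point is central.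

What of the oxygen? The calculation has O13 with a charge of -0.33 e at the reactant end of the path and O13 with a charge of -0.45 e at the transition state.

The energy remains. The convention comes with it: barriers are counted from the minimum at the reactant end of the path; unless something else is named they are given in electronic energy, in the gas phase, at ωB97M-V/def2-TZVP//B3LYP-D3(BJ)/def2-SVP. Between the two ends the calculation gives a reaction energy of 9.3 kcal/mol in electronic energy between the minima at the two ends of the path at ωB97M-V/def2-TZVP//B3LYP-D3(BJ)/def2-SVP in the gas phase. The climb to the saddle point comes out as a 38.9 kcal/mol barrier in electronic energy above the minimum at the reactant end of the path at ωB97M-V/def2-TZVP//B3LYP-D3(BJ)/def2-SVP in the gas phase. As to its height, the blind forecast of 32.0 kcal/mol for the barrier in electronic energy above the minimum at the reactant end of the path at ωB97M-V/def2-TZVP//B3LYP-D3(BJ)/def2-SVP in the gas phase lies 6.9 kcal/mol under the calculated value.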